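Look at the two chains as drawn before you think about any energy. The amino member is `N/[N:9]=[N:4]/[C:3](N)=[CH2:1]` and the hydrogen member is `N/[N:9]=[N:4]/[CH:3]=[CH2:1]`. In each, C1 is a methylene end, C3 is joined to C1 and to N4, and N9 carries an amino group of its own. What has to happen? C1-N9 forms, and the reacting atoms close into a ring of four atoms, as in `N/[N:9]=[N:4]/[C:3](N)=[CH2:1]>>N[N:9]1[N:4]=[C:3](N)[CH2:1]1`. Where does the varied group sit? On C3, which gets no new bond itself but stands next to C1 and next to N4.

What would you say from the structures alone? A forecaster reasoned that an amino group on C3 would push electron density toward C1 and make that end more nucleophilic toward N9. It reasoned further that the closing ring would place this amino group on a carbon-nitrogen double bond, which should stabilise the product side. The forecaster thought that a closure to a small ring should have a product-like transition state, so that this stabilisation would be felt in the barrier. It also thought that the amino group would stabilise the open chain and offset part of the gain. The forecaster expected the amino member to have the lower barrier, by a moderate margin.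

One convention before any energy: unless something else is named, an energy here is an electronic energy at ωB97M-V/def2-TZVP on geometries from B3LYP-D3(BJ)/def2-SVP in the gas phase, and a barrier is counted from the minimum at the reactant end of the path. On the question of which member, the blind forecast that the amino member would have the lower barrier holds: the barrier in electronic energy above the minimum at the reactant end of the path at ωB97M-V/def2-TZVP//B3LYP-D3(BJ)/def2-SVP in the gas phase for the amino member, 36.7 kcal/mol, is lower than that for the hydrogen member, 39.4 kcal/mol. As for the size of the gap, the blind forecast of 3.0 kcal/mol for the gap by which the amino member would lie below the other, both barriers taken in electronic energy above the minimum at the reactant end of the path at ωB97M-V/def2-TZVP//B3LYP-D3(BJ)/def2-SVP in the gas phase, came out 0.3 kcal/mol too large, which counts as a hit. Stated directly, the barrier in electronic energy above the minimum at the reactant end of the path at ωB97M-V/def2-TZVP//B3LYP-D3(BJ)/def2-SVP in the gas phase of the amino member lies 2.7 kcal/mol below that of the hydrogen member.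

Now turn to the two saddle points. How long is the forming bond in each? In the optimised structures, C1-N9 at the transition state of the hydrogen member, 1.94 Å, and that bond at the transition state of the amino member, 1.97 Å, are about the same. Where on the path do these points lie? The calculation finds that the transition state is late in both members. And where does the step end? At the product minima, the reaction energy in electronic energy between the minima at the two ends of the path at ωB97M-V/def2-TZVP//B3LYP-D3(BJ)/def2-SVP in the gas phase for the hydrogen member, 17.9 kcal/mol, is higher than that for the amino member, 12.7 kcal/mol. You have one more pair of numbers to set beside these. The amino member shows a barrier for the amino member of 36.9 kcal/mol in electronic energy above the minimum at the reactant end of the path at B3LYP-D3(BJ)/def2-SVP in the gas phase. The hydrogen member has a barrier for the hydrogen member of 40.2 kcal/mol in electronic energy above the minimum at the reactant end of the path at B3LYP-D3(BJ)/def2-SVP in the gas phase.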